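On seeing `[H]/[N:8]=[CH:6]/[C:5](C)=[C:3]=C` beside `O=[CH:9]O`, the forecaster thought of a group transfer around a ring of reacting atoms. You can read the bookkeeping off the drawings yourself. The product is `C=[C:3]([C:9](=O)O)/[C:5](C)=[CH:6]\[NH2:8]`. C9-C3 forms, N8-H9 forms, and C9-H9 breaks. At the transition state the reacting atoms form a ring of six.

How high should the climb be? The forecaster reasoned that the formyl hydrogen would be hard to remove. It thought that C9 would have little inclination to attack C3. Against this, the forecaster argued that the lone pair on N8 should accept a hydrogen reasonably well. It reasoned also that C3 should be accessible, and that it would join an allyl-like delocalised system. Weighing these, the forecaster expected a considerable barrier.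

What about the geometry? The forecaster pictured H9 somewhere between C9 and N8, and it expected the two carbon atoms C9 and C3 to stand well apart. And the look of the transition state? The forecaster expected the product to be much the more stable side, with a cumulated allene exchanged for a conjugated diene and a new carbon-carbon bond made. The forecaster concluded that the transition state should be early, and it reasoned so from the long carbon-carbon distance and the expected release of energy.

The energies are electronic energies at B3LYP-D3/TZVP in the gas phase, each side as the set optimised it, each molecule on its own: the energies and the saddle point come from the RGD1 data set, which assigned the saddle point to this reaction with a trained classifier and reports no path followed from it at a DFT level. Ours are the bond orders (Wiberg, IAO basis) and the IAO charges, at B3LYP-D3(BJ)/def2-SVP on the set's geometries.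

Take the carbon-carbon contact to begin with. The optimised saddle point has C9-C3 measuring 2.36 Å at the transition state. On that distance: the forecast of 2.20 Å for C9-C3 is 0.16 Å shorter than the calculated value. Where does the hydrogen sit? The same structure shows N8-H9 measuring 1.20 Å, with C9-H9 measuring 1.49 Å. For the bond to nitrogen, the forecast of 1.40 Å for N8-H9 is 0.20 Å longer than the calculated value.

How far has each bond come? In terms of bond order, C9-C3 has made 23% of its change in bond order, and N8-H9 has made 59% of its change in bond order. For the breaking bond, C9-H9 has made 61% of its change in bond order. You can also look at the skeleton between N8 and C3: the computed values include a bond order of 1.50 for N8-C6, a bond order of 1.30 for C5-C6 and a bond order of 1.49 for C3-C5. As an overall figure, the three forming and breaking bonds have made 48% of their change in bond order on average. The blind forecast that the transition state would be early does not hold: the transition state is central.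

Now the energies. The calculation finds a -38.8 kcal/mol reaction energy. The way back has a reverse barrier of 65.4 kcal/mol above the product. In the forward direction you meet a 26.6 kcal/mol barrier above the separate reactants. Set against that number, the blind forecast of 40.0 kcal/mol for the barrier lies 13.4 kcal/mol over the calculated value.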